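The drawing comes first: `CC[N+:5](=[CH2:7])[O-:4].C1COC([C:3]#[CH:2])O1>>CC[N:5]1[CH2:7][C:3](C2OCCO2)=[CH:2][O:4]1`. On the left partner, N5 carries an ethyl group and is bonded to O4 and to the methylene carbon C7. On the alkyne, C2 is the terminal carbon with its hydrogen, and C3 bears a five-membered ring holding two oxygen atoms, attached through the ring carbon between those oxygens. In the product, C7-C3 and O4-C2 are new bonds, C7-N5 drops to a single bond, and C3-C2 is drawn double where it was drawn triple.

The step drawn here, read from left to right, is a 1,3-dipolar cycloaddition of a nitrone to an alkyne.

What does the drawing leave open? How high is the saddle point, where the reacting atoms form a ring of five atoms? How far apart do the two ends of the path lie? How much does each of those numbers depend on the level? Before any energy, a sceptic asks where the geometries come from: the saddle point and the minima on both sides were optimised at B3LYP-D3(BJ)/def2-SVP, and each other level here is a single point on those geometries.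

What follows is electronic energy at B3LYP-D3(BJ)/def2-SVP in the gas phase, with each barrier counted from the complex of the two partners, wherever nothing else is named. For the height of the saddle point, the calculation finds a 13.1 kcal/mol barrier in electronic energy above the complex of the two partners at B3LYP-D3(BJ)/def2-SVP in the gas phase. For the step as a whole it has a -45.3 kcal/mol reaction energy in electronic energy between the minima at the two ends of the path at B3LYP-D3(BJ)/def2-SVP in the gas phase.

That answer stands at one level; what do three others say? For each, the same three things have to be known: the barrier, the reaction energy and the shift.

The first of them brings a 17.7 kcal/mol barrier in electronic energy above the complex of the two partners at M06-2X/def2-TZVP//B3LYP-D3(BJ)/def2-SVP in the gas phase. For the two ends of the path, it gives a -44.8 kcal/mol reaction energy in electronic energy between the minima at the two ends of the path at M06-2X/def2-TZVP//B3LYP-D3(BJ)/def2-SVP in the gas phase. And the shift? With B3LYP-D3(BJ)/def2-SVP as the reference, M06-2X/def2-TZVP//B3LYP-D3(BJ)/def2-SVP gives a barrier, counted from the complex of the two partners, that is 4.6 kcal/mol higher, in electronic energy in the gas phase.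

The second of them brings a 13.2 kcal/mol barrier in electronic energy above the complex of the two partners at PBE0-D3(BJ)/def2-TZVP//B3LYP-D3(BJ)/def2-SVP in the gas phase. Between the ends of the path, the calculation has a -49.5 kcal/mol reaction energy in electronic energy between the minima at the two ends of the path at PBE0-D3(BJ)/def2-TZVP//B3LYP-D3(BJ)/def2-SVP in the gas phase. What is the shift here? With B3LYP-D3(BJ)/def2-SVP as the reference, PBE0-D3(BJ)/def2-TZVP//B3LYP-D3(BJ)/def2-SVP moves the barrier, counted from the complex of the two partners, by no more than 0.1 kcal/mol, in electronic energy in the gas phase: the two values count as about the same.

One level remains, and the same questions go to it. Its barrier comes out as a 17.8 kcal/mol barrier in electronic energy above the complex of the two partners at ωB97X-D/def2-TZVP//B3LYP-D3(BJ)/def2-SVP in the gas phase. The step as a whole stands at a -45.7 kcal/mol reaction energy in electronic energy between the minima at the two ends of the path at ωB97X-D/def2-TZVP//B3LYP-D3(BJ)/def2-SVP in the gas phase. How large is the last shift? With B3LYP-D3(BJ)/def2-SVP as the reference, ωB97X-D/def2-TZVP//B3LYP-D3(BJ)/def2-SVP gives a barrier, counted from the complex of the two partners, that is 4.7 kcal/mol higher, in electronic energy in the gas phase.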